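Question: for the step `C[C:8]#[N+:4][N-:6]c1ccccc1.CO[C:3]#[CH:2]>>CO[c:3]1[c:8](C)[n:4][n:6](-c2ccccc2)[cH:2]1`, how large is the barrier in two kinds of calculation, does this step go with its class, and what allowance belongs to a next step of that class?

The nitrile imine `C[C:8]#[N+:4][N-:6]c1ccccc1` has a methyl group on C8 and a phenyl group on N6; the alkyne `[CH:2]#[C:3]OC` has a methoxy group on C3 and a hydrogen on C2. The step drawn here, read from left to right, is a 1,3-dipolar cycloaddition of a nitrile imine to an alkyne. C8 is joined to N4 by a triple bond, N4 carries the formal positive charge, and N6, bonded to N4, carries the formal negative charge. C3 and C2 are also joined by a triple bond. Two bonds form: C8-C3 joins the carbon bearing the methyl group to the carbon bearing the methoxy group, and N6-C2 joins the nitrogen bearing the phenyl group to the terminal alkyne carbon. C8-N4 is drawn triple in the reactant and double in the ring, and C3-C2 shows that same change of drawing. The product `CO[c:3]1[cH:2][n:6](-c2ccccc2)[n:4][c:8]1C` is a neutral five-membered ring, a pyrazole, whose new bonds place the methoxy and methyl groups on adjacent ring carbons and the ring hydrogen on C2 beside the phenyl-bearing N6.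

Geometries from B3LYP-D3(BJ)/def2-SVP; on them electronic energies in the gas phase, barriers from the complex of the two partners. The barrier of this step: 15.2 kcal/mol at M06-2X/def2-TZVP; 13.8 kcal/mol at ωB97M-V/def2-TZVP; the move, -1.4 kcal/mol. In its class 121 steps are computed alike, median move -1.3 kcal/mol; eight of ten are found in the span from -1.9 kcal/mol to -0.9 kcal/mol: this step lies inside that span. What carries over to a next step computed alike is the barrier at M06-2X/def2-TZVP plus the class's median, with an allowance of 0.6 kcal/mol, as an estimate of the barrier at ωB97M-V/def2-TZVP: in the class itself that held for eight of ten or more of the steps. By themselves this step's two barriers differ by 1.4 kcal/mol; after the median is added the sum, 13.9 kcal/mol, stands 0.1 kcal/mol away, within the allowance. This step is itself among the 121 steps counted.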